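`O(CC)[C@H]([CH2:4])c1ccc(cc1)NCc1cc(Cl)c(cc1)Cl.[CH2:8]=[CH:1]C(=O)OC`

The bonds to account for are C4-C8 and C8-C1, in this reaction: `O(CC)[C@H]([CH2:4])c1ccc(cc1)NCc1cc(Cl)c(cc1)Cl.[CH2:8]=[CH:1]C(=O)OC>>c1c(Cl)c(ccc1CNc1ccc([C@H](OCC)[CH2:4][CH2:8][CH:1]C(OC)=O)cc1)Cl`. C4-C8 is the new bond: it forms between the terminal carbon C4 of the substrate and the terminal carbon C8 of the methyl acrylate. C8-C1, the double bond of the methyl acrylate, becomes single in the product. The drawing shows no bond that breaks outright.

What happens here is an attack of a carbon radical on an alkene that carries an acceptor group.

What sits on the reacting atoms has to be read next. C4 carries two hydrogens and an open valence, and it is attached to a carbon that holds the ethoxy group and a benzene ring. C8 carries two hydrogens. C1 carries one hydrogen and the ester group, and in the product the open valence stands on C1.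

The drawing leaves the geometry of the transition state open. How far apart are C4 and C8 there? Has the alkene bond stretched at that point, and by how much? The calculation puts a C4-C8 distance of 2.35 Å at the saddle point, beside C4-C8 of length 1.54 Å at the product end. For the alkene bond, the three structures give a C8-C1 separation of 1.33 Å at the reactant end, a C8-C1 distance of 1.35 Å in the transition structure and a C8-C1 distance of 1.48 Å at the end of the path.

Lengths are one thing; what does reaching that structure cost? For the energies, barriers start from the complex of both partners, in gas-phase free energy (298 K and 1 atm, low modes treated after Grimme). The coordinates and energies were produced by the neural network potential OrbMol v2.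

How high is the barrier, then? The addition of C4 to C8 has a barrier that comes to 5.4 kcal/mol. And where does the step finish? The calculation reports a -26.2 kcal/mol reaction energy between the minima at either end. The barrier starts from one arrangement and conformer of the partners, and a lower one may exist. The potential was trained to match ωB97M-V with def2-TZVPD.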